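`O[C:6](O)=[O:8].C[C:5](N)=[CH2:1]`

To make C1-C6 and C5-O8 and to turn C5-C1 and C6-O8 into single bonds in `O[C:6](O)=[O:8].C[C:5](N)=[CH2:1]>>C[C:5]1(N)[O:8][C:6](O)(O)[CH2:1]1`, how high is the barrier, and how far does that number depend on the kind of calculation?

What changes in this step is this: a carbon-carbon bond forms, a carbon-oxygen bond forms, a carbon-carbon double bond becomes a single bond and a carbon-oxygen double bond becomes a single bond; the class of this step holds steps that start from two molecules, taken from a public data set and computed anew, that share one pattern of such changes with it. The class takes in which changing bonds share an atom and leaves out all else in a structure; in size the members go up to 10 non-hydrogen atoms.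

Take the molecules one at a time. Carbonic acid has its central carbon C6 double-bonded to O8 and carrying two hydroxyl groups. The other partner is an enamine: C5 carries a methyl group and an amino group and is double-bonded to the methylene end C1. Now pair the atoms across the two double bonds. C1-C6 forms between the methylene carbon and the central carbon of the acid, and C5-O8 forms between the substituted alkene carbon and the carbonyl oxygen. C5-C1 drops to a single bond, and C6-O8 drops to a single bond. At the saddle point the reacting atoms C1, C5, O8 and C6 form a ring of four atoms. What is new in the product is an oxetane, a ring of three carbons and one oxygen. There C5 bears the methyl and amino groups, C6 bears the two hydroxyl groups, and C1 is a methylene between them.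

Electronic energies in the gas phase, barriers from the separated molecules; both levels on geometries from B3LYP-D3(BJ)/def2-SVP. From B3LYP/def2-SVP to B3LYP-D3(BJ)/def2-SVP this step's barrier goes from 38.0 kcal/mol to 32.6 kcal/mol: by -5.4 kcal/mol. Eight of ten of the 193 steps of its class computed alike show a move between -7.1 kcal/mol and -4.8 kcal/mol, with a median of -5.7 kcal/mol: this step lies inside that span. For a next step of this class computed alike, add the class's median to its barrier at B3LYP/def2-SVP and allow 1.4 kcal/mol either way for the barrier at B3LYP-D3(BJ)/def2-SVP: of the steps counted, eight of ten or more bear that out. This step's own two misses: 5.4 kcal/mol with nothing added, 0.3 kcal/mol with the median added (32.3 kcal/mol against 32.6 kcal/mol); the second is within the allowance. The 193 steps counted include this step.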